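Bonds to make in `COC(=O)C[N+:9](=[CH2:3])[O-:6].C1CC1[CH:5]=[CH2:1]>>COC(=O)C[N:9]1[CH2:3][C@H:5](C2CC2)[CH2:1][O:6]1`: C3-C5 and O6-C1 form. C3-N9 drops to a single bond and C5-C1 drops to a single bond; both stay as links in the new ring.

As drawn, from left to right, this step is a 1,3-dipolar cycloaddition of a nitrone to an alkene.

Taking the partners one at a time. In `COC(=O)C[N+:9](=[CH2:3])[O-:6]` N9 carries the formal positive charge and O6 the formal negative one, and C3 is a methylene end double-bonded to N9. N9 also holds a side chain, a methylene leading to the methyl ester group. C3 and O6 both sit one bond from N9, and these two ends are the atoms that need new partners. In `C1CC1[CH:5]=[CH2:1]` the double bond runs between C5 and C1. C5 bears the cyclopropyl group and a hydrogen, and C1 is the terminal methylene end. Note to self: C1 is that terminal carbon, and the cyclopropyl ring carbons carry no labels at all.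

So C3 has to end up on C5, and O6 on C1. C3, N9 and O6 supply three ring atoms, C5 and C1 supply two. In `COC(=O)C[N:9]1[CH2:3][C@H:5](C2CC2)[CH2:1][O:6]1` the ring holds five atoms, running N9, C3, C5, C1, O6 and back to N9. The formal charges are gone, N9 keeps the side chain, and C5 keeps the cyclopropyl group and is now a stereocentre. The ester group stays as drawn on both sides, and so does the cyclopropyl ring. This path runs through the exo transition state.

Now the numbers along the path. The setting, unless another is named: electronic energy, B3LYP-D3(BJ)/def2-SVP, the gas phase, with a barrier measured from the complex of the two partners. By bond order is meant the Wiberg bond order in the IAO basis. The pairs to watch are C3 with C5 and O6 with C1. 2% into the stretch of the path in which the bonds change, the electronic energy at B3LYP-D3(BJ)/def2-SVP in the gas phase stands at 6.6 kcal/mol above the complex of the two partners; C3-C5 is 2.78 Å long (bond order 0.05), O6-C1 is 2.58 Å long (0.06).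

The path has a single stage.

Where does the transition state lie along the way? The transition state comes at 51% of the stretch of the path in which the bonds change.

How far has bond formation come there? At the transition state the two forming bonds stand, on average, at 39% of their change in bond order; under 40% counts as early and over 60% as late, so it is early; the per cent of the stretch measures something else, the place on the way.

How high is the climb to it? The calculation gives a barrier that comes to 16.7 kcal/mol in electronic energy above the complex of the two partners at B3LYP-D3(BJ)/def2-SVP in the gas phase. Beside it stands a barrier that comes to 19.1 kcal/mol in electronic energy above the complex of the two partners at ωB97M-V/def2-TZVP//B3LYP-D3(BJ)/def2-SVP in the gas phase.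

Back to C3-C5 and O6-C1. 99% into the stretch of the path in which the bonds change, the electronic energy at B3LYP-D3(BJ)/def2-SVP in the gas phase stands at 15.5 kcal/mol below the complex of the two partners; C3-C5 is 1.62 Å long (bond order 0.93), O6-C1 is 1.58 Å long (0.88). The point at 99% of that stretch is not the path's end: its energy stands 7.5 kcal/mol above the minimum at the product end of the path. The whole path has a reaction energy that comes to -23.0 kcal/mol in electronic energy between the minima at the two ends of the path at B3LYP-D3(BJ)/def2-SVP in the gas phase.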